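Draw the lactone `O=[C:7]1[CH2:9][C:5](c2ccoc2)=[CH:4][CH2:8][O:6]1` and look at what sits on the atoms that react. The ring has six members. C7 is the carbonyl carbon: it carries the exocyclic oxygen and is bonded to the ring oxygen O6 and to the methylene C9. C5 carries the furan ring, attached through a ring carbon next to the one beside the furan oxygen's neighbour position, and C5 is double-bonded to C4, which bears a single hydrogen. C8 is a second methylene, and it links C4 to O6.

The products are carbon dioxide, `O=[C:7]=[O:6]`, and the diene `[CH2:8]=[CH:4][C:5](=[CH2:9])c1ccoc1`, with the furan ring on C5. Two bonds break, C9-C7 and C8-O6. C9-C5 and C4-C8 each rise to a double bond, C5-C4 drops to a single bond, and O6-C7 rises to a double bond.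

From the structures one would expect a single pericyclic event with one transition state and no intermediate. The forecaster reasoned that C8-O6 should stretch first, since the carboxylate-like oxygens on one side and an allylic fragment over C8, C4 and C5 on the other could share the developing charge. The forecaster thought C9-C7 would be the stronger bond and would lag while still breaking within the same motion. The transition state was expected to sit roughly midway, with both bonds stretched and neither gone. The forecaster reasoned that thermal loss of carbon dioxide from such a lactone should be hard, and that the furan ring on C5 would give only slight relief through conjugation.

Now to the calculation. What follows is electronic energy at B3LYP-D3(BJ)/def2-SVP in the gas phase wherever nothing else is named, with each barrier counted from the minimum at the reactant end of the path. Bond orders are Wiberg bond orders in the IAO basis.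

Start at the reactant end and watch the two single bonds that have to go. At 1% of the stretch of the path in which the bonds change the electronic energy at B3LYP-D3(BJ)/def2-SVP in the gas phase is 10.9 kcal/mol above the minimum at the reactant end of the path, with C9-C7 at 1.52 Å (bond order 0.94), C8-O6 at 1.58 Å (0.85).

Where does the top of the climb lie? The transition state comes at 51% of the stretch of the path in which the bonds change. As for its position, the blind forecast that the transition state would be central holds: judged by how far the bond changes have come, the transition state is central.

How high is that top? The calculation gives a barrier of 37.2 kcal/mol in electronic energy above the minimum at the reactant end of the path at B3LYP-D3(BJ)/def2-SVP in the gas phase. Right beside it stands a barrier of 42.4 kcal/mol in electronic energy above the minimum at the reactant end of the path at ωB97M-V/def2-TZVP//B3LYP-D3(BJ)/def2-SVP in the gas phase. The blind forecast of 45.0 kcal/mol for the barrier in electronic energy above the minimum at the reactant end of the path at B3LYP-D3(BJ)/def2-SVP in the gas phase lies 7.8 kcal/mol over the calculated value.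

What are the two breaking bonds doing at the top? At the transition state, C9-C7 is less advanced than C8-O6.

Where along the stretch does each bond reach its own midpoint? C8-O6 is half changed at 37% of the stretch of the path in which the bonds change, and C9-C7 is half changed at 65% of that stretch. On the sequence, the blind forecast that C8-O6 would change before C9-C7 along the path holds: along the path C9-C7 lags behind C8-O6.

Does the path stop anywhere on the way through? The forecast that the path would run in one stage holds: along the path the bonds change in one stage.

Past the top, look again at the same pair of bonds on the way down toward carbon dioxide and the diene. At 75% of the stretch of the path in which the bonds change the electronic energy at B3LYP-D3(BJ)/def2-SVP in the gas phase is 30.6 kcal/mol above the minimum at the reactant end of the path, with C9-C7 at 2.00 Å (bond order 0.32), C8-O6 at 2.46 Å (0.06).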